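In `Br/[CH:6]=[CH:1]/[CH:7]=[CH2:5].COC(=O)[CH:9]=[CH2:3]>>COC(=O)[C@@H:9]1[C@@H:6](Br)[CH:1]=[CH:7][CH2:5][CH2:3]1`, two bonds have to be made, C5-C3 and C6-C9. As drawn, from left to right, this step is a Diels-Alder reaction. The left side holds two molecules. One is a diene, a chain of the four carbons C6, C1, C7 and C5, with the double bonds C1-C6 and C5-C7 joined through the single bond C7-C1. Its end carbon C6 carries a bromine atom and one hydrogen, and C5 is a methylene end. The double bond C1-C6 is drawn trans, with bromine and C7 on opposite sides. The other molecule is methyl acrylate, whose double bond C3-C9 joins a methylene end, C3, to C9, which carries the methoxycarbonyl group. The right side holds one molecule, a cyclohexene with a six-membered carbon ring running C9, C6, C1, C7, C5, C3. New in it are C5-C3, between the two methylene ends, and C6-C9, between the two substituted carbons. Gone are the double bonds C1-C6, C5-C7 and C3-C9: each drops to a single bond, while C7-C1 rises to a double bond. Bromine on C6 and the methoxycarbonyl group on C9 stand on neighbouring ring carbons, and both carbons are stereocentres as drawn. By reaction energy is meant the difference between the separate, relaxed molecules of the two sides; both levels are run on one set of geometries, from B3LYP-D3(BJ)/def2-SVP; all energies are electronic energies in the gas phase. The reaction energy of this step is -46.4 kcal/mol at M06-2X/def2-TZVP, -48.5 kcal/mol at ωB97M-V/def2-TZVP: a shift of -2.1 kcal/mol. For this class (4,069 counted steps), the same change of level shifts the reaction energy by -2.7 kcal/mol in the median, by -4.1 kcal/mol to -1.8 kcal/mol in eight of ten; among those counted, this step lies inside that span. For a further step in this class, take 2.7 kcal/mol off the value at M06-2X/def2-TZVP, and the result estimates its reaction energy at ωB97M-V/def2-TZVP, allowing 1.4 kcal/mol (how far the span above reaches from its median); the margin is on the shift between the two levels alone, not on how accurate either level is. Applied to this step, the rule turns -46.4 kcal/mol into -49.1 kcal/mol (less 2.7 kcal/mol), where ωB97M-V/def2-TZVP gives -48.5 kcal/mol, 0.6 kcal/mol away, inside the margin.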